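Start with the groups on the reacting atoms in `O=[N+]([O-])c1ccc([C:6]#[N+:5][CH2-:4])cc1.CC[C:2]#[CH:9]>>CC[C:2]1=[CH:9][C:6](c2ccc([N+](=O)[O-])cc2)=[N:5][CH2:4]1`. C6 carries a benzene ring with a nitro group in the para position, and its neighbour N5 bears the formal positive charge. Next to N5 stands C4, a methylene end with the formal negative charge. On the other partner, C2 bears an ethyl group and C9 a single hydrogen. As drawn, from left to right, this step is a 1,3-dipolar cycloaddition of a nitrile ylide to an alkyne. Two bonds form, C6-C9 and C4-C2, and a ring of five atoms closes in the product. C6-N5 and C9-C2 are drawn triple on the left and double on the right.

So what is open? How high is the saddle point between these two ends? And when somebody quotes "the barrier", which number are you hearing? One saddle point can carry several, all correct, so let us walk through them.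

Take one convention to begin with: what follows is electronic energy at ωB97M-V/def2-TZVP on geometries from B3LYP-D3(BJ)/def2-SVP in the gas phase, with each barrier counted from the separated molecules, wherever nothing else is named. The step then has a barrier of 9.5 kcal/mol at ωB97M-V/def2-TZVP//B3LYP-D3(BJ)/def2-SVP in the gas phase, in electronic energy, above the separated molecules.

What about zero-point energy? Include it and you arrive at a barrier of 10.1 kcal/mol at ωB97M-V/def2-TZVP//B3LYP-D3(BJ)/def2-SVP in the gas phase, in electronic energy with zero-point energy, above the separated molecules.

The enthalpy of activation is the difference in enthalpy between the transition state and the reactants. For this step you read a barrier of 10.0 kcal/mol at ωB97M-V/def2-TZVP//B3LYP-D3(BJ)/def2-SVP in the gas phase, in enthalpy, above the separated molecules.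

Where does the saddle point stand in free energy? The calculation reaches a barrier of 21.7 kcal/mol at ωB97M-V/def2-TZVP//B3LYP-D3(BJ)/def2-SVP in the gas phase, in free energy (harmonic, 1 atm), above the separated molecules. Change the treatment of the low modes and you meet a barrier of 22.8 kcal/mol at ωB97M-V/def2-TZVP//B3LYP-D3(BJ)/def2-SVP in the gas phase, in free energy (low modes after Grimme, 1 atm), above the separated molecules. Turn to the other standard state, and the harmonic treatment gives a barrier of 19.8 kcal/mol at ωB97M-V/def2-TZVP//B3LYP-D3(BJ)/def2-SVP in the gas phase, in free energy (harmonic, 1 M), above the separated molecules. The low-mode treatment at that standard state gives a barrier of 20.9 kcal/mol at ωB97M-V/def2-TZVP//B3LYP-D3(BJ)/def2-SVP in the gas phase, in free energy (low modes after Grimme, 1 M), above the separated molecules.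

From where do you count? What if the count starts at the complex that the two partners form? You then find a barrier of 15.1 kcal/mol at ωB97M-V/def2-TZVP//B3LYP-D3(BJ)/def2-SVP in the gas phase, in electronic energy, above the complex of the two partners. The same saddle point also carries a barrier of 15.5 kcal/mol at ωB97M-V/def2-TZVP//B3LYP-D3(BJ)/def2-SVP in the gas phase, in free energy (low modes after Grimme, 1 M), above the complex of the two partners.

How far apart do the two zeros lie on the double-zeta geometry level? Counted from the complex of the two partners the barrier in electronic energy at B3LYP-D3(BJ)/def2-SVP in the gas phase is 7.2 kcal/mol higher than counted from the separated molecules. One caution: in a basis of this size each partner borrows the other's basis functions once the two are close, which lowers the complex and the transition state by a few kcal/mol against the separated molecules (basis-set superposition).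

Where does the step lead? The path has a reaction energy of -87.2 kcal/mol at B3LYP-D3(BJ)/def2-SVP in the gas phase, in electronic energy, between the minima at the two ends of the path. It also has a reaction energy of -92.3 kcal/mol at ωB97M-V/def2-TZVP//B3LYP-D3(BJ)/def2-SVP in the gas phase, in electronic energy, between the minima at the two ends of the path.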